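`c1ccc(O/[CH:8]=[CH:3]/[O:2][CH2:5][C:1]#[CH:7])cc1>>c1ccc(O[C@@H:8]([CH:7]=[C:1]=[CH2:5])[CH:3]=[O:2])cc1`

`N#Cc1ccc(/[CH:8]=[CH:3]/[O:2][CH2:5][C:1]#[CH:7])cc1>>N#Cc1ccc([C@H:8]([CH:7]=[C:1]=[CH2:5])[CH:3]=[O:2])cc1`

Read from left to right, both reactions drawn here are of one class: each is a propargyl Claisen-type [3,3]-sigmatropic rearrangement to an allene.

In the phenoxy member and the 4-cyanophenyl member alike, the reacting part is one chain of six atoms: C8, C3, O2, C5, C1 and C7. C8 and C3 are the two carbons of an alkene, O2 is an ether oxygen joining C3 to the methylene carbon C5, and C5 carries an alkyne made up of C1 and C7, with a hydrogen on the end carbon C7. In both reactions C8-C7 forms between the two ends of the chain, and O2-C5 in its middle breaks. C3-O2 rises to a double bond, C5-C1 rises to a double bond and C8-C3 drops to a single bond; C1-C7, triple in the reactant, is double in the product. The one group that is changed stands on C8, an atom that gains a bond. In the phenoxy member it is a phenoxy group, bound to C8 through its oxygen. In the 4-cyanophenyl member it is a 4-cyanophenyl group, bound through a ring carbon, with the cyano group at the ring position opposite that carbon. Each product is an aldehyde, with C3 as its carbonyl carbon and O2 as its oxygen. C8 carries a hydrogen, the changed group and an allene made up of C7, C1 and the methylene end C5.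

One set of geometries, from the gas phase, serves both media; the numbers compared are electronic energies at B3LYP-D3(BJ)/def2-SVP; which barrier is the lower is said only for gaps over 1.0 kcal/mol; the two barriers have one kind of zero: the reactant at its lowest located minimum.

In the gas phase the barrier is 24.0 kcal/mol for the phenoxy member and 27.4 kcal/mol for the 4-cyanophenyl member; between the two lies a gap of 3.4 kcal/mol, the phenoxy member being the lower.

In a conductor-like polarizable continuum model of acetonitrile one finds a barrier of 24.8 kcal/mol for the phenoxy member and of 28.4 kcal/mol for the 4-cyanophenyl member: the phenoxy member has the lower one, by 3.6 kcal/mol.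

Between the gas phase and the conductor-like model of acetonitrile the two barriers move by +0.8 kcal/mol (the phenoxy member) and +1.0 kcal/mol (the 4-cyanophenyl member); the gap between the two, counted as the 4-cyanophenyl member's barrier less the phenoxy member's, changes from +3.4 kcal/mol to +3.6 kcal/mol, by 0.2 kcal/mol.

Taking the counted pairs of the class together, 79 pairs of 54 reactions, the same change of medium moves a barrier by 0.5 kcal/mol in the median and a pair's gap by 0.4 kcal/mol, sizes without sign; eight of ten gaps move by 0.7 kcal/mol or less; where the gap is called in the gas phase, in 64 pairs, the order holds in the conductor-like model of acetonitrile in 62, turns in none and is too close to call in 2; this pair is among those counted.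

When a further pair of the class is taken up, the gap in the gas phase stands for the gap in the conductor-like model of acetonitrile, give or take 0.7 kcal/mol in eight cases of ten; against a gap's 0.4 kcal/mol, a barrier's own median move is 0.5 kcal/mol: more, but not twice as much; the 0.7 kcal/mol comes from the spread of the gaps' moves and holds nothing of the error of the continuum model.

This pair's own move of the gap, 0.2 kcal/mol, lies within the 0.7 kcal/mol of eight in ten; the order of the two holds, with the phenoxy member the lower in the gas phase as in the conductor-like model of acetonitrile.

How often such an estimate holds was counted on some computed cases of the class; for further cases it may hold less often.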